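`C[C:6]1=[CH:8][CH:2]=[CH:7]C1.FC[CH:4]=[O:1]`

The one change between our two structures is the group on C6: methyl in one member, methoxy in the other. Let us draw them both on the board, the methyl member as `C[C:6]1=[CH:8][CH:2]=[CH:7]C1.FC[CH:4]=[O:1]>>C[C@@:6]12C[C@@H:7]([CH:2]=[CH:8]1)[O:1][C@H:4]2CF` and the methoxy member as `CO[C:6]1=[CH:8][CH:2]=[CH:7]C1.FC[CH:4]=[O:1]>>CO[C@@:6]12C[C@@H:7]([CH:2]=[CH:8]1)[O:1][C@H:4]2CF`. The partner is the same aldehyde in each, `O=CCF`, and the diene ring is otherwise untouched.

Let us read the drawing slowly. Two bonds form, C6-C4 and C7-O1, and the aldehyde carbon and oxygen end up bridging the two ends of the diene. C4-O1 drops to a single bond. Inside the ring, C6-C8 and C2-C7 drop to single bonds, while C8-C2 rises to a double bond. Counting round the reacting atoms, we pass C6, C8, C2, C7, O1 and C4, a ring of six atoms, and the transition state in each member is endo.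

Now we place the change. The varied group stands directly on C6, an atom that gains a bond. C7, the other atom that gains one, sits at the opposite end of the diene.

That leaves us with three questions on the board. How high is the barrier with each group? Does the change at C6 stay in C6-C4, or does it reach C7-O1 as well? And where does the step end?

Let us take the height of the barrier to begin with. Unless something else is named, an energy here is an electronic energy at ωB97M-V/def2-TZVP on geometries from B3LYP-D3(BJ)/def2-SVP in the gas phase and a barrier is counted from the separated molecules. In the calculation, from the methyl member to the methoxy member the barrier in electronic energy above the separated molecules at ωB97M-V/def2-TZVP//B3LYP-D3(BJ)/def2-SVP in the gas phase goes up by 2.6 kcal/mol, from 16.5 kcal/mol to 19.1 kcal/mol.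

Now we go to the two saddle points, bond by bond. The bond orders are of Wiberg's kind, in the IAO basis, at B3LYP-D3(BJ)/def2-SVP. We start with C6-C4, the bond that forms at the atom carrying the group, and then take C7-O1. The methyl member shows 1.99 Å for C6-C4 and 2.05 Å for C7-O1 at the transition state of the methyl member. The methoxy member shows 1.97 Å for C6-C4 and 1.99 Å for C7-O1 at the transition state of the methoxy member. Setting the two side by side, the two members are about the same in the C6-C4 distance, the share of its change in bond order that C6-C4 has made and the share of its change in bond order that C7-O1 has made, all at the transition state.

What about the bond at the opposite end of the diene? Here C7-O1 at the transition state of the methyl member, 2.05 Å, is longer than that bond at the transition state of the methoxy member, 1.99 Å. And where on the path do these saddle points sit? The transition state is central in both members.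

Where does the step end for each group? The reaction energy in electronic energy between the separate, relaxed molecules of the two sides at ωB97M-V/def2-TZVP//B3LYP-D3(BJ)/def2-SVP in the gas phase for the methoxy member, -8.8 kcal/mol, is higher than that for the methyl member, -14.7 kcal/mol.

Back to the two barriers once again: the barrier in electronic energy above the separated molecules at B3LYP-D3(BJ)/def2-SVP in the gas phase for the methoxy member, 14.1 kcal/mol, is higher than that for the methyl member, 12.0 kcal/mol.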